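Take the reaction as drawn: `Fc1c(F)c(F)c([C:6]#[N+:2][S-:1])c(F)c1F.C[C:7]#[C:8]Br>>C[c:7]1[c:6](-c2c(F)c(F)c(F)c(F)c2F)[n:2][s:1][c:8]1Br`. In the nitrile sulfide `Fc1c(F)c(F)c([C:6]#[N+:2][S-:1])c(F)c1F`, C6 carries a pentafluorophenyl ring. Both ring carbons next to the point of attachment bear fluorine, and so do the remaining three, which leaves that six-membered ring with five fluorine atoms and no hydrogen. C6 is triply bonded to N2, which carries the formal plus charge. N2 is bonded to S1, which carries the formal minus charge and has no other substituent. In the alkyne `C[C:7]#[C:8]Br`, the triple bond C7-C8 has a methyl group on C7 and a bromine atom on C8, and neither alkyne carbon bears hydrogen.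

As drawn, from left to right, this step is a 1,3-dipolar cycloaddition of a nitrile sulfide to an alkyne.

The ends of the three-atom chain are C6 and S1, and these are the atoms that take new partners, while N2 in the middle takes none. The alkyne has two different ends, so the drawing has to say which end goes where. C6, with its fluorinated ring, pairs with the methyl-bearing C7 in the new bond C6-C7. S1 pairs with the bromine-bearing C8 in the new bond S1-C8. Those are the two bonds that form, and no atom leaves either molecule. C6-N2 and C7-C8, both triple as drawn on the left, are bonds of a new five-membered ring on the right. That ring has no formal charges, and it places the pentafluorophenyl ring on C6, the methyl group on C7 and the bromine on C8 on neighbouring carbons.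

Barriers from the separated molecules, in electronic energy, in the gas phase, on geometries optimised at B3LYP-D3(BJ)/def2-SVP. 19.3 kcal/mol at B3LYP/def2-SVP, 10.1 kcal/mol at B3LYP-D3(BJ)/def2-SVP: this step's barrier moves by -9.2 kcal/mol between the two. Eight of ten of the 298 steps of its class computed alike show a move between -10.0 kcal/mol and -6.1 kcal/mol, with a median of -8.1 kcal/mol: this step lies inside that span. The barrier at B3LYP/def2-SVP with the class's median added came within 2.0 kcal/mol of the barrier at B3LYP-D3(BJ)/def2-SVP in eight of ten or more of these steps: allow for as much on a next step of the class. Held against this step: the sum, 11.2 kcal/mol, lies 1.1 kcal/mol from the barrier at B3LYP-D3(BJ)/def2-SVP, 10.1 kcal/mol: inside the allowance.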